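The question is which bonds change in the step `C/[N+:2]([CH2-:9])=[CH:6]/[C:7](C)=O.CS[C:1]#[C:4]C>>CS[C:1]1=[C:4](C)[C@@H:6]([C:7](C)=O)[N:2](C)[CH2:9]1`, where the transition state lies on its path and how high the barrier stands.

Begin with the groups on the reacting atoms. One partner is `C/[N+:2]([CH2-:9])=[CH:6]/[C:7](C)=O`. In it N2 bears a methyl group and the positive formal charge, and it is joined to two further carbons. One of them, C9, is a methylene end with the negative formal charge. The other, C6, is double-bonded to N2, carries one hydrogen and is joined to C7, the carbonyl carbon of a ketone group whose other substituent is a methyl group. The other partner is `CS[C:1]#[C:4]C`. Its triple bond C4-C1 links two carbons with different groups: C1 bears a sulfur atom that carries a methyl group, and C4 bears a methyl group.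

Two bonds form as drawn. C6-C4 forms between the carbon next to the ketone group and the alkyne carbon with the methyl group. C9-C1 forms between the methylene end and the alkyne carbon with the sulfur atom. C4-C1 is drawn triple in `C[C:4]#[C:1]SC` and double in `CS[C:1]1=[C:4](C)[C@@H:6]([C:7](C)=O)[N:2](C)[CH2:9]1`. That product contains a five-membered ring with one nitrogen atom, and it is drawn without formal charges. In it N2 has three single bonds, and C6 is drawn as a stereocentre with its hydrogen, the ketone group, N2 and C4 around it. The ketone group and the methyl groups on N2 and on sulfur are drawn alike on both sides.

As drawn, from left to right, this step is a 1,3-dipolar cycloaddition of an azomethine ylide to an alkyne.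

The level is B3LYP-D3(BJ)/def2-SVP in the gas phase, the energies are given in electronic energy and a barrier is counted from the complex of the two partners, unless something else is named. Further, by bond order is meant the Wiberg bond order in the IAO basis, by charge the IAO charge. The path runs in one stage.

Where does the transition state lie on the path? The transition state lies at 32% of the stretch of the path in which the bonds change. The atoms to look at there are C6, C4, C9 and C1. The point at 32% of the stretch of the path in which the bonds change has an electronic energy at B3LYP-D3(BJ)/def2-SVP in the gas phase of 11.6 kcal/mol above the complex of the two partners, with 2.51 Å for C6-C4 (bond order 0.20), 2.32 Å for C9-C1 (0.26).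

How high is the barrier of the step? The calculation gives a barrier of 11.6 kcal/mol at B3LYP-D3(BJ)/def2-SVP in the gas phase, in electronic energy, above the complex of the two partners, and beside it stands a barrier of 12.3 kcal/mol at ωB97M-V/def2-TZVP//B3LYP-D3(BJ)/def2-SVP in the gas phase, in electronic energy, above the complex of the two partners.

How far have the two forming bonds come at the transition state? Early or late is judged here by the bond orders: on average the two forming bonds have come 23% of their way at the transition state (early under 40%, late over 60%), which makes it early; the place on the way, in per cent of the stretch, is a second measure.

Beyond the barrier, the bonds to look at are again C6-C4 and C9-C1. The point at 98% of the stretch of the path in which the bonds change has an electronic energy at B3LYP-D3(BJ)/def2-SVP in the gas phase of 39.6 kcal/mol below the complex of the two partners, with 1.61 Å for C6-C4 (bond order 0.91), 1.55 Å for C9-C1 (0.97). The point at 98% of that stretch is not the path's end: its energy stands 19.3 kcal/mol above the minimum at the product end of the path. The step has a -58.9 kcal/mol reaction energy at B3LYP-D3(BJ)/def2-SVP in the gas phase, in electronic energy, between the minima at the two ends of the path.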